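Question: for the cycloaddition `Cl[c:3]1o[cH:6][cH:1][cH:8]1.CC/[CH:4]=[CH:7]/C=O>>CC[C@H:4]1[C@@H:6]2O[C@@:3](Cl)([CH:8]=[CH:1]2)[C@@H:7]1C=O`, how high is the barrier at each of the levels applied to the same set of optimised structures, and by how much does each number differ from that of the geometry's own level?

Answer. Two bonds have to be made, C3-C7 and C6-C4, and none is broken outright. In the furan `Cl[c:3]1o[cH:6][cH:1][cH:8]1`, C3 carries the chlorine and C6 is the other carbon next to the ring oxygen. In the enal `CC/[CH:4]=[CH:7]/C=O`, C7 bears the aldehyde group and C4 the ethyl group. As the new bonds close, C3-C8 drops to a single bond, C1-C6 drops to a single bond, and C7-C4 drops to a single bond, while C8-C1 rises to a double bond. The product `CC[C@@H:4]1[C@@H:7](C=O)[C@:3]2(Cl)[CH:8]=[CH:1][C@H:6]1O2` is an oxygen-bridged bicycle in which the chlorine stands at the bridgehead C3. At the saddle point the reacting atoms form a ring of six; its shape is exo, with the enal s-cis. The saddle point and the minima on both sides were optimised at B3LYP-D3(BJ)/def2-SVP in the gas phase; every other level is a single point on those structures.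

What does each level give for the barrier and for the reaction energy, and which way does each shift go? The convention comes before any number: barriers are counted from the separated molecules; unless something else is named they are given in electronic energy, in the gas phase, at B3LYP-D3(BJ)/def2-SVP.

For the barriers, with the saddle point and the minima on both sides kept as optimised at B3LYP-D3(BJ)/def2-SVP, the barrier in electronic energy above the separated molecules in the gas phase comes to 17.2 kcal/mol at B3LYP-D3(BJ)/def2-SVP, 26.7 kcal/mol at B3LYP/6-31G(d), 22.4 kcal/mol at M06-2X/def2-TZVP, 14.1 kcal/mol at PBE0-D3(BJ)/def2-SVP and 24.1 kcal/mol at ωB97X-D/def2-TZVP.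

The reaction energies come next, in the same order of levels. The geometry's own level yields a reaction energy in electronic energy between the separate, relaxed molecules of the two sides at B3LYP-D3(BJ)/def2-SVP in the gas phase that comes to -8.3 kcal/mol. The second level has a reaction energy in electronic energy between the separate, relaxed molecules of the two sides at B3LYP/6-31G(d)//B3LYP-D3(BJ)/def2-SVP in the gas phase that comes to -0.2 kcal/mol. Then comes a reaction energy in electronic energy between the separate, relaxed molecules of the two sides at M06-2X/def2-TZVP//B3LYP-D3(BJ)/def2-SVP in the gas phase that comes to -9.0 kcal/mol. The fourth level returns a reaction energy in electronic energy between the separate, relaxed molecules of the two sides at PBE0-D3(BJ)/def2-SVP//B3LYP-D3(BJ)/def2-SVP in the gas phase that comes to -16.9 kcal/mol. The fifth level has a reaction energy in electronic energy between the separate, relaxed molecules of the two sides at ωB97X-D/def2-TZVP//B3LYP-D3(BJ)/def2-SVP in the gas phase that comes to -9.5 kcal/mol.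

Now the shifts of the barrier against the geometry's own level. Going from B3LYP-D3(BJ)/def2-SVP to B3LYP/6-31G(d)//B3LYP-D3(BJ)/def2-SVP, in electronic energy in the gas phase, raises the barrier, counted from the separated molecules, by 9.6 kcal/mol. Going from B3LYP-D3(BJ)/def2-SVP to M06-2X/def2-TZVP//B3LYP-D3(BJ)/def2-SVP, in electronic energy in the gas phase, raises the barrier, counted from the separated molecules, by 5.2 kcal/mol. Going from B3LYP-D3(BJ)/def2-SVP to PBE0-D3(BJ)/def2-SVP//B3LYP-D3(BJ)/def2-SVP, in electronic energy in the gas phase, lowers the barrier, counted from the separated molecules, by 3.0 kcal/mol. Going from B3LYP-D3(BJ)/def2-SVP to ωB97X-D/def2-TZVP//B3LYP-D3(BJ)/def2-SVP, in electronic energy in the gas phase, raises the barrier, counted from the separated molecules, by 7.0 kcal/mol.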